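Let us start at the reactant end of the path, with every bond still as drawn. You have `C=[CH:9][CH:6](O)[CH2:8][C:5](=O)NN`. Read the chain with me. C9 is the inner carbon of the vinyl group, and it is bonded to C6, the carbon that carries the hydroxyl group. C6 is bonded to the methylene carbon C8, and C8 is bonded to C5, the carbonyl carbon of the hydrazide group. So C9, C6, C8 and C5 stand in a row, joined by three single bonds.

Now look at the products, `O[CH:6]=[CH2:8]` and `C=[CH:9][C:5](=O)NN`. What has to happen? The vinyl carbon C9 ends up on the carbonyl carbon, so C5-C9 forms. The link C6-C9 breaks. The link C8-C5 breaks as well. What remains between the two is C6-C8, which rises to a double bond in the enol fragment. The four reacting atoms close a ring of four atoms at the transition state.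

That leaves you with questions that the drawing cannot settle. Where on the path does the transition state lie? Do the changing bonds move together or one after the other? And how high is the barrier?

Two conventions before any number. For the bonds, the bond orders are of Wiberg's kind, in the IAO basis. For the energies, energies are given in electronic energy at B3LYP-D3(BJ)/def2-SVP in the gas phase, unless something else is named, and a barrier is counted from the minimum at the reactant end of the path.

Where is the top? In the calculation, the transition state comes at 45% of the stretch of the path in which the bonds change. Let us stop just beyond that place and look at the four-membered ring. Keep your eye on the vinyl carbon C9 and on its two partners, C6 and C5, and then on the carbonyl carbon's other link to C8. There, at 51% of the stretch of the path in which the bonds change the electronic energy at B3LYP-D3(BJ)/def2-SVP in the gas phase is 84.7 kcal/mol above the minimum at the reactant end of the path, with C5-C9 at 1.68 Å (bond order 0.78), C6-C9 at 2.29 Å (0.14), C8-C5 at 1.60 Å (0.81).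

Does one of these bonds wait for the others? As for the sequence, along the path C8-C5 lags behind C5-C9. You can pin this to places on the path: C5-C9 reaches half of its change at 38% of the stretch of the path in which the bonds change, while C8-C5 reaches half of its change at 73% of that stretch.

What is there to look at next? Go on toward the product end and watch the link between the methylene carbon and the carbonyl carbon, the one that still ties the two fragments to each other. Look also at how C9 now stands to its new partner and to its old one. Close to the end of the stretch, at 98% of the stretch of the path in which the bonds change the electronic energy at B3LYP-D3(BJ)/def2-SVP in the gas phase is 46.5 kcal/mol above the minimum at the reactant end of the path, with C5-C9 at 1.50 Å (bond order 0.99), C6-C9 at 2.66 Å (0.02), C8-C5 at 2.26 Å (0.13).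

Now to the last question, the height of the climb. How much must the molecule pay to pass through this ring of four atoms? The path's own summit corresponds to a barrier of 86.2 kcal/mol in electronic energy above the minimum at the reactant end of the path at B3LYP-D3(BJ)/def2-SVP in the gas phase. With the energy taken again on the same geometries, the computed result is a barrier of 90.0 kcal/mol in electronic energy above the minimum at the reactant end of the path at ωB97M-V/def2-TZVP//B3LYP-D3(BJ)/def2-SVP in the gas phase.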